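How high is the barrier for `C1N2CCC(CC2)N(C1)c1nc2cc(-c3ccccc3)c[n:6]c2o1.[CH3:4][Cl:7]>>C1C2CCN(CCN2c2oc3[n+:6](cc(-c4ccccc4)cc3n2)[CH3:4])C1.[Cl-:7]`, and how close did a forecast from the structures alone come?

The forecaster thought at once of two neutral partners turning into a cation and an anion. The drawing shows an SN2 attack on an alkyl halide by the ring nitrogen of a pyridine-type heteroarene. Look at what is drawn. The substrate has a six-membered ring holding N6, fused to a five-membered oxazole ring. A phenyl ring is attached to the six-membered ring, and the oxazole carbon between oxygen and nitrogen carries a bicyclic amine with two nitrogens. In the drawn product N6 bears the methyl group and a positive charge, and the chloride is the anion.

The forecaster reasoned that N6 should attack C4 from the back and that the chloride should leave in a single displacement. It reasoned that the step should be costly. It argued that charge separation would have to proceed before the chloride was released, and it concluded that the transition state should be late.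

The forecaster judged N6 to be no especially good nucleophile. It reasoned that the neighbouring ring carbon with the oxazole oxygen would withdraw electron density. It expected the bicyclic amino group to donate through the ring system, and it expected the fused rings to delocalise positive charge well. It thought that the phenyl ring and the large cage amine would also help to absorb charge. It concluded that these effects should roughly cancel, and that N6 should come close to an ordinary pyridine nitrogen or a little better. It expected the large substrate to lower the barrier somewhat below that of simple amines with chloromethane. It expected the carbon-chlorine bond to be stretched from its normal length and the forming nitrogen-carbon bond to be fairly short.

Now let us turn to the calculation. OrbMol v2 (a neural network potential) yielded energies and coordinates. Numbers mean gas-phase free energy (low modes treated after Grimme, at 298 K and 1 atm), counted from the complex of the two partners, where nothing else is named.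

How high is the step? The computation finds a 39.2 kcal/mol barrier. The blind forecast of 29.0 kcal/mol for the barrier lies 10.2 kcal/mol under the calculated value. The barrier rests on one initial conformer.

What do the two changing bonds look like? GFN2-xTB provided charges and Wiberg bond orders. On the reactant side the calculation finds C4-Cl7 of length 1.79 Å in the path's first minimum. The product side shows N6-C4 of length 1.47 Å at the product end. At the transition state the two bonds carry an N6-C4 bond order of 0.45 at the saddle and a C4-Cl7 bond order of 0.45. The optimised structure shows N6-C4 measuring 1.87 Å in the transition structure. The guess of 1.95 Å for N6-C4 is 0.08 Å longer than the calculated value. For the other bond, the same structure has a C4-Cl7 distance of 2.38 Å at the saddle. The guess of 2.40 Å for C4-Cl7 is 0.02 Å longer than the calculated value. The potential approximates ωB97M-V/def2-TZVPD.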